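The ring in which the bonds change is the one on the left of this reaction: `O=C(C(F)(F)F)[C:6]1=[CH:1][CH2:8][O:3][S@:9](=O)[CH2:4]1>>O=C(C(F)(F)F)[C:6]([CH:1]=[CH2:8])=[CH2:4].O=[S:9]=[O:3]`. Go round it from the ring double bond. C6 is double-bonded to C1, C1 is joined to the methylene carbon C8, C8 to the ring oxygen O3, O3 to the sulfur S9, S9 to the methylene carbon C4, and C4 closes the ring back at C6. That makes a six-membered ring with four carbons, one oxygen and one sulfur. The sultine is `O=C(C1=CCO[S@](=O)C1)C(F)(F)F`, the diene is `C=CC(=C)C(=O)C(F)(F)F` and the sulfur dioxide is `O=S=O`. As drawn, from left to right, this step is a retro-hetero-Diels-Alder loss of sulfur dioxide from a sultine to a diene.

Two bonds break, C4-S9 and C8-O3, and both belong to the ring. Each of them starts at a methylene carbon, one running to sulfur and the other to oxygen. The four carbons C4, C6, C1 and C8 leave as one chain, and the sulfur leaves with its two oxygens. In the chain, C4-C6 rises to a double bond and C1-C8 rises to a double bond, while C6-C1 drops to a single bond. On the other fragment, O3-S9 rises to a double bond. The second oxygen on S9 stands outside the ring and is double-bonded to sulfur on both sides of the arrow.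

Now for what the reacting atoms carry. C6 has no hydrogen: it bears the trifluoroacetyl group, whose carbonyl carbon is attached directly to the ring, with the trifluoromethyl group on the far side of that carbonyl. This group stands next to both C1 and C4, and it comes through unchanged as drawn, on an inner carbon of the diene. C1 carries one hydrogen. C8 and C4 carry two hydrogens each and no other substituent, and they become the two methylene ends of the diene. S9 is drawn as a stereocentre in the sultine, and that stereocentre is gone in sulfur dioxide. At the saddle point the reacting atoms form a ring of six atoms, and the shape is exo.

How far a bond has come means the share that it has made of its change in Wiberg bond order between the path's two ends; energies are electronic, at B3LYP-D3(BJ)/def2-SVP, in the gas phase, counted from the minimum at the reactant end of the path. This step's barrier is 24.1 kcal/mol and its reaction energy +11.1 kcal/mol. The saddle point has C4-S9 at 2.31 Å (bond order 0.40) and C8-O3 at 1.98 Å (bond order 0.39). On the mean the two breaking bonds have come 57% of their way at the saddle point; the 276 steps of its class computed alike show a median of 55%, eight of ten between 53% and 57%: this step lies at the upper edge of that span, within a point of its end. Cut in two at their median reaction energy, +7.3 kcal/mol, these steps part so: the less uphill half has its saddle points at a median of 54%, the other half at 56%: in this class the bonds have come less far at the saddle points of the less uphill steps; this step is of the more uphill half. Its class beside two others computed alike, in the order of their median reaction energies; each gives that median and the median of how far the bonds have come at the saddle points: 101 steps of the kind a gas-phase shift of a hydrogen from oxygen to silicon within the Lewis adduct of a silylene with a single water or alcohol molecule, the second half of the insertion into the O-H bond: -55.2 kcal/mol, 60%; 88 steps of the kind a ring closure of an alpha-diazoimine to a 1,2,3-triazole: -20.4 kcal/mol, 20%; this step's own class, 276 steps: +7.3 kcal/mol, 55%. On a next step of this step's class allow for 2 points to either side of the class's median: eight of ten or more of its steps lie within that; less far the less uphill that next step is.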